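`COc1ccccc1[C:8](/[CH:6]=[CH:2]\[CH:5]=[CH2:9])=[O:4]`

One bond has to be made: C9-O4 forms, joining the carbonyl oxygen to the terminal methylene carbon at the other end of the chain. No bond is broken outright. What pays for the new bond is a reshuffling of the double bonds in between. C8-O4 drops to a single bond, C6-C8 rises to a double bond, C2-C6 drops to a single bond, C5-C2 rises to a double bond, and C9-C5 drops to a single bond. The starting material is the open dienone `C=C/C=C\C(=O)c1ccccc1OC`, written with labels as `COc1ccccc1[C:8](/[CH:6]=[CH:2]\[CH:5]=[CH2:9])=[O:4]`. The product is `COc1ccccc1[C:8]1=[CH:6][CH:2]=[CH:5][CH2:9][O:4]1`, in which O4, C8, C6, C2, C5 and C9 make up a six-membered ring. The methoxyphenyl group stays on C8 throughout and takes no part in the bond changes as drawn.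

For anyone planning around such a ring closure, the number that matters is the barrier, and a barrier is always quoted at some level of theory. The saddle point and the minima on both sides were optimised at one level only; every other level was applied to those same structures. How high is the barrier, and by how much does the number differ when another level is applied to these structures? To fix the conventions: the level is B3LYP-D3(BJ)/def2-SVP in the gas phase and the energies are given in electronic energy, unless something else is named; a barrier is counted from the reactant at its lowest located minimum.

The shifts come before the barriers, each counted from the level of the geometries. For the first of the other levels, in electronic energy in the gas phase, the change from B3LYP-D3(BJ)/def2-SVP to M06-2X/6-31G(d)//B3LYP-D3(BJ)/def2-SVP raises the barrier, counted from the reactant at its lowest located minimum, by 1.8 kcal/mol. For the next one, in electronic energy in the gas phase, the change from B3LYP-D3(BJ)/def2-SVP to PBE0-D3(BJ)/def2-SVP//B3LYP-D3(BJ)/def2-SVP lowers the barrier, counted from the reactant at its lowest located minimum, by 1.3 kcal/mol. Two range-separated levels remain. For one of them, in electronic energy in the gas phase, the change from B3LYP-D3(BJ)/def2-SVP to ωB97M-V/def2-TZVP//B3LYP-D3(BJ)/def2-SVP raises the barrier, counted from the reactant at its lowest located minimum, by 1.1 kcal/mol. For the other, in electronic energy in the gas phase, the change from B3LYP-D3(BJ)/def2-SVP to ωB97X-D/6-311+G(d,p)//B3LYP-D3(BJ)/def2-SVP raises the barrier, counted from the reactant at its lowest located minimum, by 2.1 kcal/mol.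

Now the barriers themselves, in the same order of levels: keeping the structures of the saddle point and of the minima on both sides as B3LYP-D3(BJ)/def2-SVP gave them, the barrier in electronic energy above the reactant at its lowest located minimum in the gas phase is 21.8 kcal/mol at B3LYP-D3(BJ)/def2-SVP, 23.6 kcal/mol at M06-2X/6-31G(d), 20.5 kcal/mol at PBE0-D3(BJ)/def2-SVP, 22.9 kcal/mol at ωB97M-V/def2-TZVP and 23.9 kcal/mol at ωB97X-D/6-311+G(d,p).

What about the energy balance between open chain and ring? At the level of the geometries the ring closure has a reaction energy in electronic energy between the separate, relaxed molecules of the two sides at B3LYP-D3(BJ)/def2-SVP in the gas phase that comes to -0.9 kcal/mol. The single point that comes next yields a reaction energy in electronic energy between the separate, relaxed molecules of the two sides at M06-2X/6-31G(d)//B3LYP-D3(BJ)/def2-SVP in the gas phase that comes to -4.3 kcal/mol. Then there is a reaction energy in electronic energy between the separate, relaxed molecules of the two sides at PBE0-D3(BJ)/def2-SVP//B3LYP-D3(BJ)/def2-SVP in the gas phase that comes to -5.5 kcal/mol. The fourth value is a reaction energy in electronic energy between the separate, relaxed molecules of the two sides at ωB97M-V/def2-TZVP//B3LYP-D3(BJ)/def2-SVP in the gas phase that comes to -2.3 kcal/mol. The series closes with a reaction energy in electronic energy between the separate, relaxed molecules of the two sides at ωB97X-D/6-311+G(d,p)//B3LYP-D3(BJ)/def2-SVP in the gas phase that comes to -0.6 kcal/mol.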